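We begin with what the forecaster has on the board and what it lacks. It has the structures, the bonds that change, the level and the medium, and it has none of the calculation's numbers. It has to reason from the drawing alone, so let us put that drawing up where we can all look at it.

`C[C:7](C)(/[CH:6]=[CH:2]/c1cccnc1)[S:3][C:4]#[N:1]>>C[C:7](C)=[CH:6][C@@H:2](c1cccnc1)[N:1]=[C:4]=[S:3]`

The step drawn here, read from left to right, is a [3,3]-sigmatropic rearrangement of an allylic cyanate or thiocyanate to an isocyanate or isothiocyanate.

Let us read the drawing slowly. C7 carries two methyl groups and S3, S3 is joined to C4, and C4 is tied to N1 by a triple bond. C6 is double-bonded to C2, and C2 carries the pyridyl ring. N1-C2 forms and S3-C7 breaks. C7-C6 rises to a double bond, C4-S3 rises to a double bond, N1-C4 drops to a double bond, and C6-C2 drops to a single bond. The reacting atoms C7, C6, C2, N1, C4 and S3 form a ring of six atoms at the transition state.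

Now we follow the forecaster. From the structures the forecaster reasoned that two methyl groups on C7 would leave the S3-C7 bond weak and long. It reasoned that the trisubstituted alkene of the product would favour the forward direction. The pyridyl ring on C2 should stabilise partial positive or radical-like character there as N1 came near. Loss of the conjugation between alkene and ring should cost something and keep the climb from being very low. The forecaster concluded with one figure for the barrier.

Then it turned to the geometry. To the forecaster the ring would be asymmetric, with the large sulfur pushed away by the tertiary carbon. It reasoned that the S3-C7 distance would be long, and that the N1-C2 distance would stop short of a formed bond. It judged that bond breaking would be further along than bond forming, with both of them partial. The forecaster concluded that the transition state would be central.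

Now we turn to the calculation. How many stages does the path have? The path runs in one stage.

We take the lengths next, beginning with the breaking bond. The optimised reactant has S3-C7 at 1.93 Å at the reactant end of the path. The saddle point has S3-C7 at 3.00 Å at the transition state, and the forecast of 2.60 Å for S3-C7 proved 0.40 Å too short.

For the forming bond we write the far end of the path on the board, which has N1-C2 at 1.45 Å at the product end of the path. The saddle point has N1-C2 at 2.17 Å at the transition state: the forecast of 2.20 Å for N1-C2 proved 0.03 Å too long, which counts as a hit.

Lengths alone leave us asking how far each bond has come, so we need a second measure. Charges are IAO charges and bond orders are Wiberg bond orders in the IAO basis, at B3LYP-D3(BJ)/def2-SVP. The saddle point carries an N1-C2 bond order of 0.28 at the transition state and an S3-C7 bond order of 0.13. The remaining ring bonds come next, with a C4-S3 bond order of 1.56 and a C7-C6 bond order of 1.57. Beside those stand an N1-C4 bond order of 2.35 and a C6-C2 bond order of 1.32.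

The two ends of the thiocyanate unit deserve a look as well. Sulfur starts with 0.19 e on S3 at the reactant end of the path and has -0.10 e on S3 at the transition state. Nitrogen starts with -0.24 e on N1 at the reactant end of the path and has -0.35 e on N1 at the transition state.

Where does the saddle point stand along the path? N1-C2 stands at 29% of its change in bond order, and S3-C7 stands at 85% of its change in bond order. At the transition state, N1-C2 is less advanced than S3-C7, and along the path S3-C7 changes before N1-C2. The calculation also assigns a synchronicity of 0.51 at the transition state. The two forming and breaking bonds have made 57% of their change in bond order on average at the transition state. The blind forecast that the transition state would be central holds: this is a central transition state.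

Energies come last on our board, and one convention covers them: energies are given in free energy (harmonic, 1 M) at ωB97M-V/def2-TZVP//B3LYP-D3(BJ)/def2-SVP in the gas phase and a barrier is counted from the reactant at its lowest located minimum, unless something else is named. For the two ends of the path the calculation gives a reaction energy of -2.3 kcal/mol between the reactant and the product, each at its lowest located minimum, in free energy (harmonic, 1 M) at ωB97M-V/def2-TZVP//B3LYP-D3(BJ)/def2-SVP in the gas phase.

What do continuum media do to the climb? Going from the gas phase to a conductor-like polarizable continuum model of acetonitrile at B3LYP-D3(BJ)/def2-SVP, in electronic energy, moves the barrier, counted from the reactant at its lowest located minimum, by 0.9 kcal/mol: the two values count as about the same. Going from the gas phase to the SMD (solvation model based on density) continuum model of acetonitrile at B3LYP-D3(BJ)/def2-SVP, in electronic energy, lowers the barrier, counted from the reactant at its lowest located minimum, by 2.0 kcal/mol.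

Now the climb itself. One set of structures, the saddle point and the minima on both sides as optimised at B3LYP-D3(BJ)/def2-SVP, gives a barrier in free energy (harmonic, 1 M) above the reactant at its lowest located minimum in the gas phase of 13.6 kcal/mol at B3LYP-D3(BJ)/def2-SVP, 12.6 kcal/mol at B3LYP-D3(BJ)/6-31G(d), 17.8 kcal/mol at PBE0-D3(BJ)/def2-TZVP, 20.9 kcal/mol at ωB97X-D/def2-SVP and 22.6 kcal/mol at ωB97M-V/def2-TZVP. The blind forecast of 23.0 kcal/mol for the barrier in free energy (harmonic, 1 M) above the reactant at its lowest located minimum at ωB97M-V/def2-TZVP//B3LYP-D3(BJ)/def2-SVP in the gas phase proved 0.4 kcal/mol too high, which counts as a hit.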